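Drawn out, the reaction of the hydrogen member is `[CH2:8]=[CH:6][CH:5]=[CH2:2].CC(=O)OC[CH:4]=[O:7]>>CC(=O)OC[C@H:4]1[CH2:8][CH:6]=[CH:5][CH2:2][O:7]1`. The diene `[CH2:8]=[CH:6][CH:5]=[CH2:2]` carries hydrogen alone on its end carbons C2 and C8, while the aldehyde `CC(=O)OC[CH:4]=[O:7]` has an acetoxymethyl group on its carbonyl carbon C4. C8-C4 forms and C2-O7 forms, C6-C5 rises to a double bond, and C8-C6, C5-C2 and C4-O7 drop to single bonds. The product `CC(=O)OC[C@H:4]1[CH2:8][CH:6]=[CH:5][CH2:2][O:7]1` holds a ring of six atoms. The second member keeps this aldehyde and takes the diene `[CH2:8]=[CH:6]/[CH:5]=[CH:2]/c1cccs1`, in which a 2-thienyl group replaces one hydrogen on C2. The group stands on a reacting atom itself: C2 is where the new bond to O7 closes.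

From these structures the forecaster reasoned that a 2-thienyl ring on C2 would act as a conjugated, electron-rich substituent. The forecaster thought that the ring would raise the energy of the diene's occupied frontier orbital. The ring should also spread out the partial positive charge expected at C2 as O7 approaches. That ring should stay conjugated with the emerging allylic system as C2 pyramidalizes. The forecaster judged that the hydrogen member would offer no such help. The forecaster expected the 2-thienyl member to have the lower barrier. The forecaster also guessed a figure for the gap between the two barriers.

Unless something else is named, barriers are counted from the separated molecules and given in electronic energy, in the gas phase, at ωB97M-V/def2-TZVP//B3LYP-D3(BJ)/def2-SVP. The blind forecast that the 2-thienyl member would have the lower barrier holds: the barrier in electronic energy above the separated molecules at ωB97M-V/def2-TZVP//B3LYP-D3(BJ)/def2-SVP in the gas phase for the 2-thienyl member, 21.5 kcal/mol, is lower than that for the hydrogen member, 25.9 kcal/mol. As to the size of the gap, the blind forecast of 2.5 kcal/mol for the gap by which the 2-thienyl member would lie below the other, both barriers taken in electronic energy above the separated molecules at ωB97M-V/def2-TZVP//B3LYP-D3(BJ)/def2-SVP in the gas phase, came out 1.9 kcal/mol too small, which counts as a hit. In the calculation, the barrier in electronic energy above the separated molecules at ωB97M-V/def2-TZVP//B3LYP-D3(BJ)/def2-SVP in the gas phase of the 2-thienyl member lies 4.4 kcal/mol below that of the hydrogen member.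

The question now moves to the transition states, where the reacting atoms form a ring of six atoms, exo in both members. The bond orders are of Wiberg's kind, in the IAO basis and the charges are IAO charges, at B3LYP-D3(BJ)/def2-SVP. The change stands on C2, and the distance to look at now is C2-O7. In the optimised structures, C2-O7 at the transition state of the hydrogen member, 2.04 Å, is shorter than that bond at the transition state of the 2-thienyl member, 2.20 Å. C8-C4 lies at the opposite end of the diene from the 2-thienyl group. For this bond, C8-C4 at the transition state of the 2-thienyl member, 1.93 Å, is shorter than that bond at the transition state of the hydrogen member, 2.09 Å. Within the 2-thienyl member, C8-C4 is further along than C2-O7 at the transition state of the 2-thienyl member. As for the position along the path, the transition state is central in both members.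

The atoms of C2-O7 carry charges as well: the charge on C2 at the transition state of the hydrogen member, -0.12 e, is more negative than that at the transition state of the 2-thienyl member, -0.01 e, and the charge on O7 at the transition state of the hydrogen member, -0.44 e, is more positive than that at the transition state of the 2-thienyl member, -0.49 e. At the other new bond, the two members are about the same in the charge on C8 and the charge on C4, all at the transition state. At the end of the step, the reaction energy in electronic energy between the separate, relaxed molecules of the two sides at ωB97M-V/def2-TZVP//B3LYP-D3(BJ)/def2-SVP in the gas phase for the 2-thienyl member, -26.4 kcal/mol, is higher than that for the hydrogen member, -27.8 kcal/mol. Beside the barriers above stands a second pair: the barrier in electronic energy above the separated molecules at B3LYP-D3(BJ)/def2-SVP in the gas phase for the 2-thienyl member, 14.9 kcal/mol, is lower than that for the hydrogen member, 19.9 kcal/mol.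

Which of the two distances at the transition state goes with the barrier in this pair?

In this pair the lower barrier in electronic energy above the separated molecules at ωB97M-V/def2-TZVP//B3LYP-D3(BJ)/def2-SVP in the gas phase goes with the shorter C8-C4 distance at the transition state.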